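Question: how high is the barrier, and how does the transition state look, when `C[C:6](=O)[OH:9]` and `[H]/N=[C:4](\C)[C:3]#C` exchange groups to give `C#CC(C)=O` and `[H]/N=C(\C)O`?

The forecaster could see the drawn structures, the list of bonds that change, the method and the medium. No energy, length or bond order of the calculation was available to it. The drawn structures say this much. In the reactants the hydroxyl oxygen O9 sits on the carbonyl carbon C6 of the acid, and the alkynyl carbon C3 sits on the imine carbon C4. In the products the two groups have changed places. C6-C3 forms and O9-C4 forms, while C4-C3 breaks and C6-O9 breaks. The four reacting atoms make up a ring of four atoms at the transition state.

The forecaster reasoned that two strong single bonds must break while two others form, with no proton relay and no catalyst to help. It expected poor orbital overlap in so small a ring. The forecaster thought that some relief would come from both carbon centres being trigonal and open to attack. It pictured a lone pair on O9 reaching for C4, and it pictured C3 using its pi system to bridge toward C6. The forecaster judged that shifting a carbon group to the other side of the ring would remain costly, so it expected a high barrier. The forecaster assumed that the bridging oxygen would stay bound to both carbons. C6-O9 should then be clearly stretched, and O9-C4 should be largely formed. The forecaster concluded that, with both oxygen bonds at intermediate lengths, the transition state would be central.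

The energies are electronic energies at B3LYP-D3/TZVP in the gas phase, each side as the set optimised it, each molecule on its own: the energies and the saddle point come from the RGD1 data set, which assigned the saddle point to this reaction with a trained classifier and reports no path followed from it at a DFT level. Ours are the bond orders (Wiberg, IAO basis) and the IAO charges, at B3LYP-D3(BJ)/def2-SVP on the set's geometries.

The oxygen bonds come up for inspection at the saddle point. The optimised structure has O9-C4 measuring 1.51 Å at the transition state. On this forming bond, the forecast of 1.55 Å for O9-C4 was 0.04 Å too long, which counts as a hit. Its counterpart on the acid carbon appears as C6-O9 measuring 1.93 Å. The forecast of 1.75 Å for C6-O9 was 0.18 Å too short. The two carbon-carbon contacts of the ring are C6-C3 measuring 2.16 Å and C4-C3 measuring 1.60 Å.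

Bond orders tell how far each bond has changed. For the oxygen pair, O9-C4 has made 72% of its change in bond order, and C6-O9 has made 70% of its change in bond order. For the carbon pair, C6-C3 has made 21% of its change in bond order, and C4-C3 has made 25% of its change in bond order. Comparing the two forming bonds, at the transition state, C6-C3 is less advanced than O9-C4. For the ring as a whole, on average the four forming and breaking bonds stand at 47% of their change in bond order at the transition state, and the calculation assigns a synchronicity of 0.66 at the transition state. As to where the saddle point lies between the two sides, the blind forecast that the transition state would be central holds: the saddle point is central.

Now the energies. The exchange comes with a reaction energy of 1.4 kcal/mol. The back reaction faces a reverse barrier of 74.5 kcal/mol above the separate products. In the forward direction the computed result is a 76.0 kcal/mol barrier above the separate reactants. Regarding that height, the blind forecast of 70.0 kcal/mol for the barrier was 6.0 kcal/mol too low.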